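Question: starting from the structures alone, which bonds change as this open-chain species closes its ring, where on the path does the transition state lie, and how high is the barrier?

Answer. The step as drawn is `N#C[C:8](=[CH2:9])[CH-:1][N+:3]#[C:2]c1cccc(F)c1>>N#C[C:8]1=[CH:1][N:3]=[C:2](c2cccc(F)c2)[CH2:9]1`.

On the left, C1 carries one hydrogen and a formal negative charge, and it is bonded to N3, which carries a formal positive charge. N3 is joined to C2 by a triple bond, and C2 bears a phenyl ring with a fluorine in the meta position. On its other side C1 is bonded to C8, which bears the cyano group and a double bond to C9, a methylene end. The atoms C9, C8, C1, N3 and C2 therefore form an unbranched chain, with C2 and C9 at its two ends.

The product as drawn contains a five-membered ring with one nitrogen in it, and it carries no formal charge. The cyano group and the fluorophenyl ring stay on that ring as substituents.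

The one new bond is C2-C9, which closes the ring. C8-C9 drops to a single bond, and C1-C8 rises to a double bond. C2-N3 is drawn triple on the left and double on the right.

The step drawn here, read from left to right, is a 1,5-electrocyclisation of a C-vinyl nitrile ylide.

The computed path now takes over from the drawing. Here the level is B3LYP-D3(BJ)/def2-SVP in the gas phase, energies are told in electronic energy and a barrier is measured from the minimum at the reactant end of the path, save where something else is named. In what comes next, bond orders are Wiberg bond orders in the IAO basis. The path has a single stage.

Look at C2 and C9, the two ends of the chain. 2% into the stretch of the path in which the bonds change, the electronic energy at B3LYP-D3(BJ)/def2-SVP in the gas phase stands at 8.0 kcal/mol above the minimum at the reactant end of the path; C2-C9 is 2.76 Å long (bond order 0.15).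

Where does the transition state lie? The transition state comes at 29% of the stretch of the path in which the bonds change. Judged by how far the bond change has come at the transition state, 24% (under 40% early, over 60% late), the transition state is early; the per cent of the stretch says where it lies on the way, which is another measure.

How far along the path does the new bond make its change? C2-C9 has made half of its change by 48% of the stretch of the path in which the bonds change.

How high is the barrier? The calculation finds a barrier of 10.7 kcal/mol above the minimum at the reactant end of the path, in electronic energy at B3LYP-D3(BJ)/def2-SVP in the gas phase. Beside it stands a barrier of 8.7 kcal/mol above the minimum at the reactant end of the path, in electronic energy at ωB97M-V/def2-TZVP//B3LYP-D3(BJ)/def2-SVP in the gas phase.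

The atoms to look at now are C2 and C9 once more, at the transition state. 29% into the stretch of the path in which the bonds change, the electronic energy at B3LYP-D3(BJ)/def2-SVP in the gas phase stands at 10.7 kcal/mol above the minimum at the reactant end of the path; C2-C9 is 2.46 Å long (bond order 0.32). From the point at 29% of that stretch the energy has 57.3 kcal/mol yet to fall to the minimum at the product end of the path. The step has a reaction energy that comes to -46.6 kcal/mol between the minima at the two ends of the path, in electronic energy at B3LYP-D3(BJ)/def2-SVP in the gas phase. With the geometries unchanged, a better level, ωB97M-V/def2-TZVP, gives this step a reaction energy of -53.6 kcal/mol.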